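Let us start at the board with what the forecaster saw, and with what it never saw. It had the drawn structures, the bonds that change, the level and the medium; it had no number from the calculation. We draw the same thing: `C[SiH:5](C)[O:6]/[CH:3]=[CH:7]\[C:4](C1OCCO1)=[O:8]>>C[SiH:5](C)[O:8]/[C:4](C1OCCO1)=[CH:7]\[CH:3]=[O:6]`. The step drawn here, read from left to right, is a 1,5-shift of a silyl group between the two oxygens of a silyl enol ether of a 1,3-dicarbonyl compound.

Let us read the drawing slowly. In the reactant the silicon bears two methyl groups and a hydrogen, and it sits on O6. O6 stands on C3, C3 is double-bonded to C7, C7 is joined to C4, and C4 carries the carbonyl oxygen O8. The remaining substituent is a five-membered ring with two oxygens in it. That ring stands on C4 on both sides of the arrow. In the product the silicon sits on O8, and O6 is a carbonyl oxygen on C3. So O8-Si5 forms and O6-Si5 breaks. In the same step C4-C7 and C3-O6 each rise to a double bond, while O8-C4 and C7-C3 each drop to a single bond.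

The forecaster reasoned that silicon would readily expand to five coordination. It expected both oxygens to be bound to silicon at the transition state. The forecaster judged that such an arrangement would be well stabilized, and it reasoned that a silyl group should migrate between oxygens more easily than an alkyl group would. The forecaster guessed a figure for the barrier on that reasoning. It thought the two ends of the path should lie close in energy. The forecaster reasoned that a nearly thermoneutral shift through a symmetric cyclic array should pass through a central transition state. It expected both silicon-oxygen distances to be stretched partial bonds of similar length. The forecaster guessed O6-Si5 to be marginally shorter than O8-Si5, since it thought the product would sit slightly uphill, but that reasoning is mistaken: by Hammond's postulate an uphill step would point to a later transition state, with the breaking bond the longer of the two.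

Now we open the calculation, and we stay with geometry for a while. The structure at the saddle point has a single imaginary frequency of 142i cm-1, and the path runs in one stage. We begin on the oxygen that starts with the silicon. The reactant minimum has O6-Si5 measuring 1.73 Å at the reactant end of the path. At the saddle point we find O6-Si5 measuring 1.92 Å at the transition state. The forecast of 1.93 Å for O6-Si5 was 0.01 Å too long, which counts as a hit. Now the other oxygen, taken from the opposite end. There the optimised structure has O8-Si5 measuring 1.71 Å at the product end of the path. The saddle point has O8-Si5 measuring 1.95 Å at the transition state. The forecast of 2.02 Å for O8-Si5 was 0.07 Å too long, which counts as a hit. Turning to the motion itself, O8-Si5 makes up 50% of the stretching of the two forming and breaking bonds in the imaginary mode, and O6-Si5 makes up 50% of the stretching of the two forming and breaking bonds in the imaginary mode.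

For the electrons, by bond order is meant the Wiberg bond order in the IAO basis, by charge the IAO charge, at B3LYP-D3(BJ)/def2-SVP. Silicon carries a charge of 1.15 e on Si5 at the reactant end of the path, set beside a charge of 1.13 e on Si5 at the transition state. On the starting oxygen we write a charge of -0.52 e on O6 at the reactant end of the path, next to a charge of -0.45 e on O6 at the transition state. The receiving oxygen has a charge of -0.45 e on O8 at the reactant end of the path, next to a charge of -0.46 e on O8 at the transition state. Around the bridge the saddle point has a bond order of 1.34 for C4-C7 and a bond order of 1.39 for C7-C3. The two carbon-oxygen bonds stand at a bond order of 1.43 for C3-O6 and a bond order of 1.42 for O8-C4. The two silicon bonds stand at a bond order of 0.44 for O8-Si5 and a bond order of 0.46 for O6-Si5. How far have these two come? O8-Si5 has made 59% of its change in bond order, and O6-Si5 has made 35% of its change in bond order. The two forming and breaking bonds have made 47% of their change in bond order on average. The blind forecast that the transition state would be central holds: the saddle point is central.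

Energies are what remain on the board. What follows is electronic energy at M06-2X/def2-TZVP on geometries from B3LYP-D3(BJ)/def2-SVP in the gas phase wherever nothing else is named, with each barrier counted from the minimum at the reactant end of the path. The step comes with a reaction energy of -2.2 kcal/mol in electronic energy between the minima at the two ends of the path at M06-2X/def2-TZVP//B3LYP-D3(BJ)/def2-SVP in the gas phase. One question before we reach the height itself: does a surrounding continuum move it? Going from the gas phase to the SMD (solvation model based on density) continuum model of acetonitrile at B3LYP-D3(BJ)/def2-SVP, in electronic energy, moves the barrier, counted from the reactant at its lowest located minimum, by 0.6 kcal/mol, which counts as about the same. Going from the gas phase to the SMD (solvation model based on density) continuum model of toluene at B3LYP-D3(BJ)/def2-SVP, in electronic energy, moves the barrier, counted from the reactant at its lowest located minimum, by 0.5 kcal/mol, which counts as about the same. Now the height. Keeping the structures of the saddle point and of the minima on both sides as B3LYP-D3(BJ)/def2-SVP gave them, the barrier in electronic energy above the minimum at the reactant end of the path in the gas phase is 7.6 kcal/mol at B3LYP-D3(BJ)/def2-SVP, 6.2 kcal/mol at PBE0-D3(BJ)/def2-SVP, 7.0 kcal/mol at PBE0-D3(BJ)/def2-TZVP, 7.8 kcal/mol at ωB97X-D/def2-SVP and 9.2 kcal/mol at M06-2X/def2-TZVP. The blind forecast of 21.0 kcal/mol for the barrier in electronic energy above the minimum at the reactant end of the path at M06-2X/def2-TZVP//B3LYP-D3(BJ)/def2-SVP in the gas phase was 11.8 kcal/mol too high.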